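`CC[C:5]#[N+:2][N-:4]C.C[C:3]#[C:1]CO>>CC[c:5]1[n:2][n:4](C)[c:1](CO)[c:3]1C`

`CC[C:5]#[N+:2][N-:4]C.CS[C:1]#[C:3]C>>CC[c:5]1[n:2][n:4](C)[c:1](SC)[c:3]1C`

As drawn, from left to right, either reaction is a 1,3-dipolar cycloaddition of a nitrile imine to an alkyne.

Same in both: the nitrile imine partner. C5 carries an ethyl group and is joined to N2 by a triple bond; N2 is bonded to N4, which carries a methyl group. N2 has the formal plus charge, N4 the formal minus. The other partner is an internal alkyne built around the C3-C1 triple bond, and C3 carries a methyl group in both reactions. The bond changes are shared too: C5-C3 forms and N4-C1 forms. Nothing breaks outright as drawn. C5-N2 and C3-C1 start as triple bonds and end as ring bonds.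

One thing differs, the group on C1. In the hydroxymethyl member it is a hydroxymethyl group, attached through its carbon. In the methylthio member it is a methylthio group, attached through sulfur. Either way, the group sits directly on an atom that gains a bond.

Each product is a pyrazole, a neutral five-membered ring with two adjacent nitrogens. Going round the ring: C5, N2, N4, C1, C3. The ethyl and both methyl groups stay on their atoms, and the varied group stays on C1.

A barrier means, for both members, the height above the separated molecules; every barrier below is an electronic energy in the gas phase; both levels use one set of geometries, optimised at B3LYP-D3(BJ)/def2-SVP; which barrier is the lower is said only for gaps over 1.0 kcal/mol.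

The hydroxymethyl member's barrier stands at 6.6 kcal/mol and the methylthio member's at 8.9 kcal/mol at M06-2X/def2-TZVP: the two lie 2.3 kcal/mol apart, and the hydroxymethyl member has the lower barrier.

At ωB97M-V/def2-TZVP the barrier is 5.0 kcal/mol for the hydroxymethyl member and 7.4 kcal/mol for the methylthio member: the hydroxymethyl member has the lower barrier, by 2.4 kcal/mol.

Going from M06-2X/def2-TZVP to ωB97M-V/def2-TZVP, the barrier of the hydroxymethyl member moves by -1.6 kcal/mol, that of the methylthio member by -1.5 kcal/mol; taken as the methylthio member's barrier less the hydroxymethyl member's, the gap is +2.3 kcal/mol at M06-2X/def2-TZVP and +2.4 kcal/mol at ωB97M-V/def2-TZVP, a move of 0.1 kcal/mol.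

Among 171 counted pairs that 185 reactions of the class form, a barrier's move has a median size of 1.5 kcal/mol, a gap's move one of 0.2 kcal/mol, and eight of ten gaps move by no more than 0.5 kcal/mol; taken over the 95 pairs whose gap is called at M06-2X/def2-TZVP: the same order at ωB97M-V/def2-TZVP in 88, the other order in none, too close to call in 7; this pair is among those counted.

Should a further pair of this class come up, the gap at ωB97M-V/def2-TZVP is estimated as the gap at M06-2X/def2-TZVP, plus or minus 0.5 kcal/mol in eight cases of ten; against a gap's 0.2 kcal/mol, a barrier's own median move is 1.5 kcal/mol: twice as much or more; these numbers are on the change of level alone, not on how true either level is.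

The gap of this pair moves by 0.1 kcal/mol, which lies within the 0.5 kcal/mol that covers eight cases of ten; the order of the two holds, with the hydroxymethyl member the lower at M06-2X/def2-TZVP as at ωB97M-V/def2-TZVP.

How often such an estimate holds was counted on some computed cases of the class; for further cases it may hold less often.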